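The forecaster's first thought on seeing the structures was of the small fragment that should leave the ring. The step is drawn as `COC(=O)[C:2]1=[C:5](c2ccco2)[O:10][C:6](=[O:1])[C:8]1=[O:4]>>COC(=O)[C:2]([C:5](c1ccco1)=[O:10])=[C:8]=[O:4].[C-:6]#[O+:1]`. As drawn, from left to right, this step is a loss of carbon monoxide from a furan-2,3-dione to an alpha-oxoketene.

What can be read off the drawing? The central ring of the reactant has five atoms. Going round it, O10 is joined to C6, C6 to C8, C8 to C2, C2 to C5 and C5 back to O10. C6 bears O1, C8 bears O4, C2 bears the ester group and C5 bears the furan ring. Two bonds break, O10-C6 and C6-C8, and C6 leaves with O1.

Which of the two bonds should give way more readily? The forecaster reasoned that the bond between the two carbonyl carbons C6 and C8 should be the weaker one. It expected that bond to be stretched further at the transition state than O10-C6, which should stay the shorter of the two.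

Where on the path should the transition state lie? The forecaster argued that a tiny and strongly bonded leaving molecule should put it at the centre. Neither a nearly intact ring nor a nearly free fragment would stand at the top.

How high should the barrier be? The forecaster judged that a ring of this kind should need heating to give up the fragment. It thought that forming two particles should bring the free-energy barrier only slightly below the enthalpic one.

Now the carbon-oxygen bond. The ring in the calculation has O10-C6 measuring 1.39 Å at the reactant end of the path. The optimised saddle point has O10-C6 measuring 2.07 Å at the transition state. The forecast of 1.90 Å for O10-C6 proved 0.17 Å too short.

The carbon-carbon bond comes next. The same ring has C6-C8 measuring 1.55 Å at the reactant end of the path. At the saddle point the structure shows C6-C8 measuring 2.07 Å at the transition state. The forecast of 2.05 Å for C6-C8 proved 0.02 Å too short, which counts as a hit. But the guess that C6-C8 would be stretched further does not hold: O10-C6 has lengthened more, and is just as long at the transition state.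

What motion carries the molecule over the top? The saddle point has a single imaginary frequency of 266i cm-1. O10-C6 makes up 37% of the stretching of the two breaking bonds in the imaginary mode, and C6-C8 makes up 63% of the stretching of the two breaking bonds in the imaginary mode.

How far have the two bonds come? For this question, by bond order is meant the Wiberg bond order in the IAO basis, by charge the IAO charge, at B3LYP-D3(BJ)/def2-SVP. The bond order of C6-C8 at the transition state, 0.36, is larger than that of O10-C6, 0.24. O10-C6 stands at 76% of its change in bond order at the transition state, and C6-C8 stands at 59% of its change in bond order. The two breaking bonds have made 67% of their change in bond order on average. The blind forecast that the transition state would be central does not hold: the transition state is late.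

What is the shape of the path? In the calculation, the path has a single stage, with a synchronicity of 0.87 at the transition state. As for the sequence, along the path O10-C6 changes before C6-C8.

What do the neighbouring bonds look like at that point? The leaving pair shows C6-O1 with a bond order of 2.39 at the transition state. The future ketene has C8-C2 with a bond order of 1.39 and C8-O4 with a bond order of 1.97. On the other side of the opening ring stand O10-C5 with a bond order of 1.56 and C2-C5 with a bond order of 1.12.

And the charges on the atoms at the breaking bonds? The departing carbon carries 0.47 e on C6 at the reactant end of the path and 0.28 e on C6 at the transition state. The ring oxygen has -0.31 e on O10 at the reactant end of the path and -0.41 e on O10 at the transition state. The carbon that stays behind in the ketene has 0.29 e on C8 at the reactant end of the path and 0.43 e on C8 at the transition state.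

Energies remain, and one convention serves them: unless the sentence names something else, read every energy as free energy (harmonic, 1 M) at PBE0-D3(BJ)/def2-SVP on geometries from B3LYP-D3(BJ)/def2-SVP in the gas phase and every barrier as measured from the reactant at its lowest located minimum. Between the two sides the calculation has a reaction energy of 17.5 kcal/mol at PBE0-D3(BJ)/def2-SVP//B3LYP-D3(BJ)/def2-SVP in the gas phase, in free energy (harmonic, 1 M), between the separate, relaxed molecules of the two sides.

What does a continuum medium do to the climb? Going from the gas phase to the SMD (solvation model based on density) continuum model of toluene at B3LYP-D3(BJ)/def2-SVP, in electronic energy, raises the barrier, counted from the reactant at its lowest located minimum, by 2.1 kcal/mol. Going from the gas phase to the SMD (solvation model based on density) continuum model of acetonitrile at B3LYP-D3(BJ)/def2-SVP, in electronic energy, raises the barrier, counted from the reactant at its lowest located minimum, by 3.6 kcal/mol.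

How high is the barrier itself? Keeping the structures of the saddle point and of the minima on both sides as B3LYP-D3(BJ)/def2-SVP gave them, the barrier in free energy (harmonic, 1 M) above the reactant at its lowest located minimum in the gas phase is 28.8 kcal/mol at B3LYP-D3(BJ)/def2-SVP, 25.1 kcal/mol at B3LYP-D3(BJ)/def2-TZVP, 28.0 kcal/mol at ωB97X-D/6-311+G(d,p), 32.6 kcal/mol at ωB97X-D/def2-SVP and 35.1 kcal/mol at PBE0-D3(BJ)/def2-SVP. The blind forecast of 31.0 kcal/mol for the barrier in free energy (harmonic, 1 M) above the reactant at its lowest located minimum at PBE0-D3(BJ)/def2-SVP//B3LYP-D3(BJ)/def2-SVP in the gas phase proved 4.1 kcal/mol too low. For steps of this kind the more reliable ωB97M-V/def2-TZVP puts the reaction energy about 16 kcal/mol lower than PBE0-D3(BJ)/def2-SVP does, which would make it about +2 kcal/mol in free energy for this step.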